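Look at the two drawn reactants, `C[OH:6]` and `C=[CH:8]C`. O6 carries a methyl group and the hydrogen H6. C8 is the inner carbon of the double bond: it carries a methyl group, the hydrogen H8, and is doubly bonded to a methylene end. In the products, `C=[C:8](C)[O:6]C` and `[H][H]`, the double bond stands where it stood.

Which bonds have to change? O6-H6 breaks and C8-H8 breaks. O6-C8 forms and H6-H8 forms. The reacting atoms O6, H6, H8 and C8 make a ring of four atoms at the transition state.

What would you expect from the drawings alone? A forecaster who saw only the structures reasoned that nothing activates the step, with no catalyst at hand and a strong bond from the vinylic carbon to hydrogen. It reasoned that the four-membered arrangement is unfavourable, so the barrier should be very high. The forecaster thought that the methyl group and the neighbouring double bond could support some cationic character at C8 (a mistake as to the double bond: C8 is itself part of it, and a vinyl cation's empty orbital is orthogonal to the π bond), with H8 expected to leave as a hydride toward a protic H6. The oxygen lone pair was thought to help by attacking C8, and the forecaster expected this polarisation to take something off the barrier. For the geometry, the forecaster expected H8 and H6 to be close together already at the saddle point. It expected O6-H6 to be clearly stretched. From those distances the forecaster concluded that the breaking of O6-H6 would be further along than the forming of H6-H8.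

The energies are electronic energies at B3LYP-D3/TZVP in the gas phase, each side as the set optimised it, each molecule on its own: the energies and the saddle point come from the RGD1 data set, which assigned the saddle point to this reaction with a trained classifier and reports no path followed from it at a DFT level. Ours are the bond orders (Wiberg, IAO basis) and the IAO charges, at B3LYP-D3(BJ)/def2-SVP on the set's geometries.

How does the four-membered ring look? The optimised saddle point has H6-H8 at 1.17 Å and O6-C8 at 1.61 Å and C8-H8 at 1.51 Å and O6-H6 at 1.14 Å at the transition state. On the hydrogen-hydrogen distance: the forecast of 0.95 Å for H6-H8 was 0.22 Å too short. For the bond from oxygen to hydrogen, the forecast of 1.35 Å for O6-H6 was 0.21 Å too long.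

How far has each bond come? In bond-order terms, O6-C8 stands at 65% of its change in bond order, and C8-H8 stands at 56% of its change in bond order. For the other pair, O6-H6 stands at 43% of its change in bond order, and H6-H8 stands at 28% of its change in bond order. Set the two forming bonds side by side: O6-C8 is further along than H6-H8 at the transition state. The blind forecast that O6-H6 would be further along than H6-H8 at the transition state has the numbers leaning in its favour: they put O6-H6 ahead, though not by enough on every measure for a firm call. Where does that place the saddle point between the two sides? On average the four forming and breaking bonds stand at 48% of their change in bond order at the transition state, and the saddle point is central.

Now, how high is it? The calculation finds a barrier of 93.0 kcal/mol above the separate reactants. As to that height, the blind forecast of 95.0 kcal/mol for the barrier was 2.0 kcal/mol too high, which counts as a hit. Comparing the two sides yields a reaction energy of 15.8 kcal/mol. For the way back you have a reverse barrier above the separate products that comes to 77.2 kcal/mol.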